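Look at the drawing with me: `F[C:2]F.CC(C)(C)OC(=O)[C:9](C)=[CH2:4]>>CC(C)(C)OC(=O)[C@:9]1(C)[C:2](F)(F)[CH2:4]1`. What sits on the reacting atoms? C2 carries two fluorine atoms and nothing else. C9 carries a methyl group and a tert-butyl ester group, and C4 is a bare methylene end. The step drawn here, read from left to right, is an addition of a singlet carbene to an alkene (cyclopropanation). Two bonds form, C2-C4 and C2-C9. C4-C9 drops to a single bond. The product holds a three-membered ring.

So how high is the barrier of this step? And when you say "the barrier", which kind of energy do you mean, and where do you start counting? We need a convention before any number. Unless something else is named, an energy here is an electronic energy at ωB97M-V/def2-TZVP on geometries from B3LYP-D3(BJ)/def2-SVP in the gas phase, and a barrier is counted from the separated molecules.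

Begin with the bare electronic energy: the step has a 6.7 kcal/mol barrier at ωB97M-V/def2-TZVP//B3LYP-D3(BJ)/def2-SVP in the gas phase, in electronic energy, above the separated molecules. Now bring in zero-point energy, and you read an 8.1 kcal/mol barrier at ωB97M-V/def2-TZVP//B3LYP-D3(BJ)/def2-SVP in the gas phase, in electronic energy with zero-point energy, above the separated molecules. What about enthalpy? The calculation finds a 7.5 kcal/mol barrier at ωB97M-V/def2-TZVP//B3LYP-D3(BJ)/def2-SVP in the gas phase, in enthalpy, above the separated molecules. Next comes free energy, and the harmonic treatment yields a 19.6 kcal/mol barrier at ωB97M-V/def2-TZVP//B3LYP-D3(BJ)/def2-SVP in the gas phase, in free energy (harmonic, 1 atm), above the separated molecules.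

Then there are the low modes. The treatment after Grimme places the entropy of each vibration between that of a harmonic oscillator and that of a free rotor, the softer the vibration the closer to the rotor, while zero-point energy and enthalpy stay harmonic. With it, the step carries a 20.2 kcal/mol barrier at ωB97M-V/def2-TZVP//B3LYP-D3(BJ)/def2-SVP in the gas phase, in free energy (low modes after Grimme, 1 atm), above the separated molecules.

What if you change the standard state? The harmonic treatment now gives a 17.7 kcal/mol barrier at ωB97M-V/def2-TZVP//B3LYP-D3(BJ)/def2-SVP in the gas phase, in free energy (harmonic, 1 M), above the separated molecules. The treatment after Grimme, on that same standard state, yields an 18.3 kcal/mol barrier at ωB97M-V/def2-TZVP//B3LYP-D3(BJ)/def2-SVP in the gas phase, in free energy (low modes after Grimme, 1 M), above the separated molecules.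

Now the zero itself. From where do you count? The two partners also form a complex, and that complex is a starting point of its own. Counted from there, you have a 9.9 kcal/mol barrier at ωB97M-V/def2-TZVP//B3LYP-D3(BJ)/def2-SVP in the gas phase, in electronic energy, above the complex of the two partners. In free energy the same saddle point stands at a 12.7 kcal/mol barrier at ωB97M-V/def2-TZVP//B3LYP-D3(BJ)/def2-SVP in the gas phase, in free energy (harmonic, 1 M), above the complex of the two partners. With low modes after Grimme, you read an 11.9 kcal/mol barrier at ωB97M-V/def2-TZVP//B3LYP-D3(BJ)/def2-SVP in the gas phase, in free energy (low modes after Grimme, 1 M), above the complex of the two partners.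

How far apart do the two zeros lie on the smaller basis? Counted from the complex of the two partners the barrier in electronic energy at B3LYP-D3(BJ)/def2-SVP in the gas phase is 6.2 kcal/mol higher than counted from the separated molecules. One caution: in a basis of this size each partner borrows the other's basis functions once the two are close, which lowers the complex and the transition state by a few kcal/mol against the separated molecules (basis-set superposition).

And where does the step lead? The step has a reaction energy of -48.6 kcal/mol at B3LYP-D3(BJ)/def2-SVP in the gas phase, in electronic energy, between the minima at the two ends of the path. The step shows a reaction energy of -46.2 kcal/mol at ωB97M-V/def2-TZVP//B3LYP-D3(BJ)/def2-SVP in the gas phase, in electronic energy, between the minima at the two ends of the path.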